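On the chain drawn in `C=C/C(=C\C=C/C)O[Si](C)(C)C`, a methyl group stands at one end and a bare methylene at the other, and a trimethylsilyloxy group sits on the carbon two bonds along from that methylene. With labels on the reacting atoms, the step is `C[Si](C)(C)O/[C:11]([CH:3]=[CH2:6])=[CH:5]/[CH:2]=[CH:10]\[CH3:4]>>C[Si](C)(C)O[C:11](=[CH:3]/[CH3:6])/[CH:5]=[CH:2]\[CH:10]=[CH2:4]`. As drawn, from left to right, this step is a [1,7]-sigmatropic hydrogen shift.

The carbon that gives up the hydrogen is C4, the methyl carbon, which holds H4 and two further hydrogens and is joined to C10. The carbon that takes the hydrogen is C6, the methylene end, joined by its double bond to C3. Between these two ends runs an unbroken line of alternating bonds: C11-C3 single, C5-C11 double, C2-C5 single, C10-C2 double. The silyloxy oxygen is attached to C11, which also bears the vinyl group made up of C3 and C6. C3, C5, C2 and C10 each carry one hydrogen, and C4 and C6 carry hydrogen and nothing else beyond their chain neighbours.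

H4-C4 breaks and H4-C6 forms in the same step. Along the chain, C3-C6 drops to a single bond, C11-C3 rises to a double bond, C5-C11 drops to a single bond, C2-C5 rises to a double bond, C10-C2 drops to a single bond and C4-C10 rises to a double bond. New in `[CH2:4]=[CH:10]/[CH:2]=[CH:5]\[C:11](=[CH:3]/[CH3:6])O[Si](C)(C)C` is a methyl group on C3, built from C6 with the former H4 among its three hydrogens, and a methylene end at C4, while C11 keeps its silyloxy group.

Counted from the reactant at its lowest located minimum: electronic energies, gas phase, geometries from B3LYP-D3(BJ)/def2-SVP throughout. At B3LYP/def2-SVP this step's barrier is 26.4 kcal/mol, at B3LYP-D3(BJ)/def2-SVP 24.7 kcal/mol: a move by -1.7 kcal/mol. The class's own record, 151 steps computed alike: a median move of -2.3 kcal/mol, eight of ten from -5.0 kcal/mol to -0.9 kcal/mol: this step lies inside that span. The barrier at B3LYP/def2-SVP with the class's median added came within 2.7 kcal/mol of the barrier at B3LYP-D3(BJ)/def2-SVP in eight of ten or more of these steps: allow for as much on a next step of the class. For this step too the sum came within the allowance: 24.1 kcal/mol, 0.6 kcal/mol from its barrier at B3LYP-D3(BJ)/def2-SVP.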